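Start with me at the reactant end of the path, with every bond still as drawn. The molecule is `N[O:4][CH:3](O)[CH:8]=[O:2]`. Look at C3: it carries a hydroxyl group, it carries O4, and O4 in turn carries the amino group. Next to C3 stands C8, the carbon of the aldehyde group, doubly bonded to O2. Now look at the product, `N[O:4][CH:8]1[O:2][CH:3]1O`. What is different? O4, with its amino group, stands on C8. O2 bridges C8 and C3, so the product holds a ring of three atoms: C8, O2 and C3.

List the changes with me. C3-O4 breaks. C8-O4 forms. C3-O2 forms. C8-O2 drops to a single bond. At the transition state the reacting atoms C3, O4, C8 and O2 form a ring of four atoms.

That leaves you with questions which the drawings cannot settle. Does O4 let go of C3 while it is taking hold of C8, or is there an order? Where on the path does the transition state lie? How high is it?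

Two conventions, and then we walk. For every word on how far a bond has come, the bond orders are of Wiberg's kind, in the IAO basis. For the heights, energies are given in electronic energy at B3LYP-D3(BJ)/def2-SVP in the gas phase, unless something else is named, and a barrier is counted from the minimum at the reactant end of the path.

Stop at a point in the middle of the walk and watch O4, which stands between its old carbon and its new one. How tightly does each of them hold it, and has O2 taken any notice of C3? In the calculation, at 49% of the stretch of the path in which the bonds change the electronic energy at B3LYP-D3(BJ)/def2-SVP in the gas phase is 45.2 kcal/mol above the minimum at the reactant end of the path, with C8-O4 at 1.87 Å (bond order 0.34), C3-O2 at 2.28 Å (0.08), C3-O4 at 2.25 Å (0.33).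

You have your eye on O4, so take the question of sequence now. For the old bond and the new bond of O4, along the path C3-O4 changes before C8-O4.

Where is the top? In the computed path the transition state comes at 62% of the stretch of the path in which the bonds change. And how high is it? The saddle point stands for a barrier of 51.4 kcal/mol in electronic energy above the minimum at the reactant end of the path at B3LYP-D3(BJ)/def2-SVP in the gas phase. Single points on the same geometries yield a barrier of 56.1 kcal/mol in electronic energy above the minimum at the reactant end of the path at ωB97M-V/def2-TZVP//B3LYP-D3(BJ)/def2-SVP in the gas phase.

What remains to look at? The small ring. Go on to the product end of the stretch and look at O2 and C3, at the contact that closes the ring, and look once again at O4 and the carbon that it has left. There, at 100% of the stretch of the path in which the bonds change the electronic energy at B3LYP-D3(BJ)/def2-SVP in the gas phase is 23.9 kcal/mol above the minimum at the reactant end of the path, with C8-O4 at 1.39 Å (bond order 0.97), C3-O2 at 1.58 Å (0.80), C3-O4 at 2.48 Å (0.04).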